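`CO[C:9]1=[CH:4][CH2:7][O:3][S@@:1](=O)[CH2:8]1`

In both reactants the ring has six members, running S1, O3, C7, C4, C9, C8 and back to S1. A methoxy group sits on C9, and C9 shares the one carbon-carbon double bond of the ring with C4. C7 is a methylene carbon bonded to O3, and C8 is a methylene carbon bonded to S1 and to C9. S1 carries a second oxygen outside the ring, so the sulfur stands bonded to two oxygens and to C8. The methoxy group therefore sits on a reacting atom, next to the methylene carbon C8.

The exo path starts from `CO[C:9]1=[CH:4][CH2:7][O:3][S@@:1](=O)[CH2:8]1` and the endo path from `CO[C:9]1=[CH:4][CH2:7][O:3][S@:1](=O)[CH2:8]1`. These two drawings have the same atoms in the same order and carry opposite configuration at S1. They are mirror images, and the hand drawn is arbitrary: either enantiomer can take either path. The exo reaction is drawn as `CO[C:9]1=[CH:4][CH2:7][O:3][S@@:1](=O)[CH2:8]1>>CO[C:9]([CH:4]=[CH2:7])=[CH2:8].O=[S:1]=[O:3]`, and the endo reaction breaks and remakes the same bonds. C8-S1 and C7-O3 break. C8-C9 and C4-C7 rise to double bonds, C9-C4 drops to a single bond, and O3-S1 gains double-bond character. The products on either path are the diene `C=CC(=C)OC` and sulfur dioxide, `O=S=O`. At the transition state of each path the reacting atoms form a ring of six atoms, and the two paths go by the names exo and endo.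

The forecaster pictured the outer oxygen on S1 lying over the developing pi system of C4 and C9 on the endo path. It reasoned that the lone pairs of that oxygen would attract the partially positive diene carbons. On the exo path that attraction was expected to be missing, with some lone-pair repulsion at the forming double bond to C8 expected in its place. The forecaster argued that the methoxy group on C9 would act equally on both paths. The forecaster expected that the endo transition state would lie below the exo one, and it guessed a value for the gap.

What follows is electronic energy at ωB97M-V/def2-TZVP on geometries from B3LYP-D3(BJ)/def2-SVP in the gas phase wherever nothing else is named, with each barrier counted from the reactant at its lowest located minimum. On the ordering of the two paths, the blind forecast that the endo path would have the lower barrier holds: the barrier in electronic energy above the reactant at its lowest located minimum at ωB97M-V/def2-TZVP//B3LYP-D3(BJ)/def2-SVP in the gas phase on the endo path, 21.4 kcal/mol, is lower than that on the exo path, 24.1 kcal/mol. The blind forecast of 1.5 kcal/mol for the gap by which the endo path would lie below the other, both barriers taken in electronic energy above the reactant at its lowest located minimum at ωB97M-V/def2-TZVP//B3LYP-D3(BJ)/def2-SVP in the gas phase, came out 1.2 kcal/mol too small, which counts as a hit.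

For the fork at S1, the endo path is favoured over the exo path, of the paths computed, and the barrier in electronic energy above the reactant at its lowest located minimum at ωB97M-V/def2-TZVP//B3LYP-D3(BJ)/def2-SVP in the gas phase of the exo path lies 2.7 kcal/mol above that of the endo path.

The next question concerns the structures at the two saddle points: how far have the breaking bonds come on each path? The bond orders are of Wiberg's kind, in the IAO basis and the charges are IAO charges, at B3LYP-D3(BJ)/def2-SVP. As to position along the path, the transition state is central in both paths. Four quantities can be dealt with at once: the two paths are about the same in the share of its change in bond order that C7-O3 has made, the charge on C8, the charge on C7 and the charge on S1, all at the transition state. The carbon-sulfur bond is where the two paths part: the share of its change in bond order that C8-S1 has made at the endo transition state, 40%, is smaller than that at the exo transition state, 49%. Within the endo transition state the two breaking bonds can be set against each other: C7-O3 is further along than C8-S1 at the endo transition state. The ring oxygen O3, which ends up in the sulfur dioxide, differs between the two structures as well: the charge on O3 at the exo transition state, -0.68 e, is more positive than that at the endo transition state, -0.71 e.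

The products of both paths are one and the same pair of molecules, and the reactants as drawn differ only at S1. The reaction energy in electronic energy between the separate, relaxed molecules of the two sides at ωB97M-V/def2-TZVP//B3LYP-D3(BJ)/def2-SVP in the gas phase on the endo path, 8.7 kcal/mol, and that on the exo path, 8.7 kcal/mol, are about the same. The method that supplied the geometries offers its own comparison of the two paths: the barrier in electronic energy above the reactant at its lowest located minimum at B3LYP-D3(BJ)/def2-SVP in the gas phase on the exo path, 19.8 kcal/mol, is higher than that on the endo path, 17.9 kcal/mol.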